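How high is the barrier to each alkene geometry when this five-membered ring loses sulfur dioxide, and in what do the two transition states differ?

Take the drawing first, before any energy: `CC(C)C[C@@H:7]1[CH:9]=[CH:6][CH2:8][S:2]1(=O)=O`. The ring has five members. Going round it, one meets S2, C7, C9, C6 and C8. The sulfur carries two oxygens and stands between C7 and C8. C7 bears the isobutyl group and one hydrogen. C8 is a methylene, with nothing but hydrogens beside its ring bonds. C9 and C6 share the ring's double bond and carry one hydrogen each. The isobutyl group is the only substituent on the carbon framework.

The changes can be read off as well. The sulfur leaves with its two oxygens as sulfur dioxide. C7-S2 and C8-S2 break. C7-C9 and C6-C8 rise to double bonds, and C9-C6 drops to a single bond. Read the product from the substituted end: C7, C9, C6, C8, a four-carbon diene with the isobutyl group on C7 and a methylene end at C8.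

The same bonds change on both paths, and the fork lies in the geometry around the double bond between C7 and C9. One path goes by the name Z-alkene and gives `C=C/C=C\CC(C)C`, as in `CC(C)C[C@@H:7]1[CH:9]=[CH:6][CH2:8][S:2]1(=O)=O>>CC(C)C/[CH:7]=[CH:9]\[CH:6]=[CH2:8].O=[S:2]=O`. The other goes by the name E-alkene and gives `C=C/C=C/CC(C)C`, as in `CC(C)C[C@H:7]1[CH:9]=[CH:6][CH2:8][S:2]1(=O)=O>>CC(C)C/[CH:7]=[CH:9]/[CH:6]=[CH2:8].O=[S:2]=O`. The reactants drawn for the two paths are mirror images, but either enantiomer can take either path.

What might one foresee from these structures alone? The forecaster reasoned that the answer would lie in how the isobutyl group on C7 swings as the ring opens. An outward swing would deliver the E-alkene, and an inward swing would deliver the Z-alkene. The forecaster judged that the group would have no strong electronic say in the choice. An inward swing would push the group toward the methylene end at C8 and, the forecaster mistakenly thought, toward the hydrogen on C6, which in fact points away from the group as the ring opens. An outward swing would leave the group in open space. The forecaster expected that the E-alkene path would have the lower barrier, and it guessed a size for the gap.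

On the energies, the level is ωB97M-V/def2-TZVP//B3LYP-D3(BJ)/def2-SVP in the gas phase and the energies are given in electronic energy, unless something else is named; a barrier is counted from the reactant at its lowest located minimum. The blind forecast that the E-alkene path would have the lower barrier holds: the barrier in electronic energy above the reactant at its lowest located minimum at ωB97M-V/def2-TZVP//B3LYP-D3(BJ)/def2-SVP in the gas phase on the Z-alkene path, 37.9 kcal/mol, is higher than that on the E-alkene path, 32.2 kcal/mol. As for the size of the gap, the blind forecast of 3.0 kcal/mol for the gap by which the E-alkene path would lie below the other, both barriers taken in electronic energy above the reactant at its lowest located minimum at ωB97M-V/def2-TZVP//B3LYP-D3(BJ)/def2-SVP in the gas phase, came out 2.7 kcal/mol too small.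

Put in one line, the barrier in electronic energy above the reactant at its lowest located minimum at ωB97M-V/def2-TZVP//B3LYP-D3(BJ)/def2-SVP in the gas phase of the Z-alkene path lies 5.7 kcal/mol above that of the E-alkene path, and the E-alkene path is favoured over the Z-alkene path, of the paths computed. Look next at a second pair of barriers: the barrier in electronic energy above the reactant at its lowest located minimum at B3LYP-D3(BJ)/def2-SVP in the gas phase on the E-alkene path, 19.2 kcal/mol, is lower than that on the Z-alkene path, 24.7 kcal/mol. What about the other side of each path, the products? There, the reaction energy in electronic energy between the separate, relaxed molecules of the two sides at ωB97M-V/def2-TZVP//B3LYP-D3(BJ)/def2-SVP in the gas phase on the E-alkene path, 17.1 kcal/mol, is lower than that on the Z-alkene path, 18.2 kcal/mol.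

Now to the transition states themselves, and to what each has done to its bonds. The bond orders are of Wiberg's kind, in the IAO basis, at B3LYP-D3(BJ)/def2-SVP. On their place along the path, the transition state is central in both paths. The two paths are about the same in the mean share of their change in bond order that the two breaking bonds have made and the share of its change in bond order that C7-S2 has made, all at the transition state.

Turn now to C8-S2, at the methylene end of the ring. On the first path we met, C8-S2 has made 56% of its change in bond order at the Z-alkene transition state, and C7-S2 and C8-S2 are about equally far along at the Z-alkene transition state. On the other path, C8-S2 has made 45% of its change in bond order at the E-alkene transition state. Each transition state also has a synchronicity to compare. The synchronicity at the E-alkene transition state, 0.84, is smaller than that at the Z-alkene transition state, 0.99.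

Does the share of C8-S2 go along with the barrier in this pair?

In this pair the lower barrier in electronic energy above the reactant at its lowest located minimum at ωB97M-V/def2-TZVP//B3LYP-D3(BJ)/def2-SVP in the gas phase goes with the smaller share of its change in bond order that C8-S2 has made at the transition state.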